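Let us begin with what is on the board: `C[SiH:1](C)[C:3](c1ccc(C#N)cc1)=[O:5]>>C[SiH:1](C)[O:5][C:3]c1ccc(C#N)cc1`. On the left, Si1 carries two methyl groups and a hydrogen and is bonded to C3. C3 is the carbonyl carbon: O5 is doubly bonded to it, and its other neighbour is a benzene ring with a cyano group in the para position. On the right, Si1 is bonded to O5, and C3 has O5 and the ring as its two neighbours. So Si1-O5 forms and Si1-C3 breaks. As drawn, from left to right, this step is a 1,2-shift of silicon from carbon to oxygen in an acylsilane.

What should such a change cost? The forecaster reasoned that the new silicon-oxygen bond should be much stronger than the silicon-carbon bond it would replace. It judged that turning a carbonyl group into a carbene would be costly, so it expected a clearly uphill step. It expected the cyano group and the aryl ring to bring the barrier down a little. The forecaster pictured the oxygen having to pivot toward silicon. It reasoned that Si1-C3 would therefore change before Si1-O5, with Si1-O5 forming mainly at and after the transition state. It argued that an uphill step should have a late transition state. The forecaster judged that nothing would suggest an intermediate, and it expected a single stage through one transition state.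

Two conventions go on the board before we walk the path. Here the level is B3LYP-D3(BJ)/def2-SVP in the gas phase, energies are told in electronic energy and a barrier is measured from the minimum at the reactant end of the path, save where something else is named. Bond orders are Wiberg bond orders in the IAO basis.

Now we keep our eyes on Si1, O5 and C3. Once 25% of the stretch of the path in which the bonds change lies behind, the electronic energy at B3LYP-D3(BJ)/def2-SVP in the gas phase has come to 36.3 kcal/mol above the minimum at the reactant end of the path; Si1-O5 measures 1.93 Å (bond order 0.33), Si1-C3 measures 2.00 Å (0.59).

Where does the transition state lie? The transition state comes at 33% of the stretch of the path in which the bonds change. The blind forecast that the transition state would be late does not hold: at the transition state the two forming and breaking bonds stand, on average, at 52% of their change in bond order; under 40% counts as early and over 60% as late, so it is central; the per cent of the stretch measures something else, the place on the way.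

How high is that point? The calculation gives a barrier that comes to 30.0 kcal/mol in electronic energy above the minimum at the reactant end of the path at ωB97M-V/def2-TZVP//B3LYP-D3(BJ)/def2-SVP in the gas phase. Beside it stands a barrier that comes to 36.8 kcal/mol in electronic energy above the minimum at the reactant end of the path at B3LYP-D3(BJ)/def2-SVP in the gas phase. The blind forecast of 29.0 kcal/mol for the barrier in electronic energy above the minimum at the reactant end of the path at B3LYP-D3(BJ)/def2-SVP in the gas phase lies 7.8 kcal/mol under the calculated value.

Do Si1-O5 and Si1-C3 change together or one after the other? The blind forecast that Si1-C3 would change before Si1-O5 along the path stays open: the calculation does not settle it.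

And the shape of the path as a whole? The forecast that the path would run in one stage holds: the path runs in one stage.

Now we look once more at Si1-O5 and Si1-C3. Once 99% of the stretch of the path in which the bonds change lies behind, the electronic energy at B3LYP-D3(BJ)/def2-SVP in the gas phase has come to 31.8 kcal/mol above the minimum at the reactant end of the path; Si1-O5 measures 1.76 Å (bond order 0.62), Si1-C3 measures 2.47 Å (0.10). Across the whole step the calculation finds a reaction energy of 30.4 kcal/mol in electronic energy between the minima at the two ends of the path at B3LYP-D3(BJ)/def2-SVP in the gas phase.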